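`COc1c[c:7](-[c:9]2nc3sc(C4CC4)[n:5][n:10]3[c:3]2-[c:4]2[cH:1]cc(F)c[c:2]2[O:6]C)[cH:8]c(OC)c1OC`

This molecule is built on a five-membered imidazole ring fused to a five-membered thiadiazole ring, the pair sharing a nitrogen and a carbon. A cyclopropyl group sits at the far end of the thiadiazole ring. The imidazole ring holds two aryl rings on neighbouring carbons: a trimethoxyphenyl ring and a phenyl ring with a methoxy group and a fluorine, the fluorine opposite C4.

`COc1c[c:7](-[c:9]2nc3sc(C4CC4)[n:5][n:10]3[c:3]2-[c:4]2[cH:1]cc(F)c[c:2]2[O:6]C)[cH:8]c(OC)c1OC`

The moving part is the C4-C3 bond, which ties the phenyl ring to the imidazole ring. No bond forms or breaks: this is a biaryl-type turn through the plane. Of the four atoms beside the axis, C2 bears a methoxy group, C1 bears a hydrogen, C9 bears an aryl ring and N10 belongs to a fused ring.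

The forecaster saw the ring on C3 hemmed in from both sides, by the trimethoxyphenyl ring on C9 and by the bridgehead N10 with N5 just beyond it. The forecaster expected a clear twist at the start, easing contact with the neighbouring aryl ring, while conjugation with the electron-rich ring and the wide outer angles of the fused five-membered rings held that twist short of a right angle. In the flat form, the forecaster placed O6 against N10 and pointing at the N5 lone pair, and judged the contact tolerable on an electron-poor bridgehead, with the lone pairs repelling only mildly and the methoxy methyl turned outward in the ring plane. On the other edge, H1 pushed against C9 and the ipso carbon of the neighbouring ring, and the forecaster thought that ring would turn almost square to show H1 its face while C3-C4 and C3-C9 splayed apart. Those relaxations and the regained conjugation kept the forecast barrier contained, well below that of a biaryl with substituents on both ortho positions.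

The source of both geometries and energies is OrbMol v2, which is a neural network potential. Start and end are one drawing, two conformers on either side of a single turn. Look first at the rings. The angle between the two ring planes reads 0° at the top of the barrier, against about 60° in the starting form and about 65° in the final form. On the twist at the start the forecaster named 51°, which is about 9° too narrow. At the top of the barrier C2 faces N10 and C1 faces C9. Now the contacts, one edge at a time. On the edge where C2 faces N10, the closest contact at the top of the barrier is O6···N5 at 2.58 Å. On the edge where C1 faces C9, the closest contact at the top of the barrier is H1···C7 at 2.18 Å. At the top of the barrier the dihedral angle C2-C4-C3-C9 comes to -179°. C4-C3 is 1.49 Å at the top of the barrier, against 1.47 Å in the starting form and 1.47 Å in the final form. The potential aims to copy ωB97M-V with def2-TZVPD. C9-C7 turns as well on the way. Barriers count from the first minimum, as gas-phase electronic energy. The way across goes through a saddle point 14.9 kcal/mol above the start. The path was followed from a single starting conformer. For the barrier the forecast stood at 6.5 kcal/mol, 8.4 kcal/mol too low. End minus start comes to 0.2 kcal/mol, and the two count as level. A second flat form, C2 beside C9, was left out.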